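One group changes, and nothing else. I start from the trimethylsilyl member, `C[Si](C)(C)[C@H:2]1[CH:5]=[C:3](C(F)(F)F)[O:6]1`, swap that group for 4-methoxyphenyl, and have `COc1ccc([C@@H]2C=C(C(F)(F)F)O2)cc1`. Each molecule holds a ring of four atoms, three carbons and one oxygen, and each carries a trifluoromethyl group on that ring.

Where does the swap sit? On C2. I write the step for each member. The trimethylsilyl member: `C[Si](C)(C)[C@H:2]1[CH:5]=[C:3](C(F)(F)F)[O:6]1>>C[Si](C)(C)/[CH:2]=[CH:5]/[C:3](C(F)(F)F)=[O:6]`. The 4-methoxyphenyl member: `COc1ccc([C@@H:2]2[CH:5]=[C:3](C(F)(F)F)[O:6]2)cc1>>COc1ccc(/[CH:2]=[CH:5]/[C:3](C(F)(F)F)=[O:6])cc1`. I read the drawings bond by bond. O6-C2 breaks. O6-C3 rises to a double bond. C5-C2 rises to a double bond. C3-C5 drops to a single bond. The ring is gone and an open chain stands in its place, with a ketone at C3. C2 is an atom that loses a bond, and the varied group stands directly on it.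

That leaves me with three questions. What happens to the barrier? What does the breaking bond look like at each transition state? Where does each step end? I take them in that order.

Before any number I fix the terms. Energies are given in electronic energy at ωB97M-V/def2-TZVP//B3LYP-D3(BJ)/def2-SVP in the gas phase, unless something else is named, and a barrier is counted from the reactant at its lowest located minimum. The barrier comes first. From the trimethylsilyl member to the 4-methoxyphenyl member the barrier in electronic energy above the reactant at its lowest located minimum at ωB97M-V/def2-TZVP//B3LYP-D3(BJ)/def2-SVP in the gas phase goes down by 11.5 kcal/mol, from 28.3 kcal/mol to 16.8 kcal/mol.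

Now the two transition states, side by side. The bond to ask about is O6-C2, the one that breaks at the varied carbon. How long is it at each saddle point? O6-C2 at the transition state of the trimethylsilyl member, 2.02 Å, is longer than that bond at the transition state of the 4-methoxyphenyl member, 1.98 Å. Next I want the bond order. By bond order is meant the Wiberg bond order in the IAO basis, at B3LYP-D3(BJ)/def2-SVP. How far has O6-C2 come at each saddle point? The share of its change in bond order that O6-C2 has made at the transition state of the trimethylsilyl member, 47%, and that at the transition state of the 4-methoxyphenyl member, 50%, are about the same. I take that as the finding for this bond. And where does each saddle point stand on the path? The transition state is central in both members.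

Now the end of the step, the open chains. The reaction energy in electronic energy between the separate, relaxed molecules of the two sides at ωB97M-V/def2-TZVP//B3LYP-D3(BJ)/def2-SVP in the gas phase for the 4-methoxyphenyl member, -28.3 kcal/mol, is lower than that for the trimethylsilyl member, -25.1 kcal/mol.

One last look at the barriers: the barrier in electronic energy above the reactant at its lowest located minimum at B3LYP-D3(BJ)/def2-SVP in the gas phase for the 4-methoxyphenyl member, 12.4 kcal/mol, is lower than that for the trimethylsilyl member, 25.5 kcal/mol.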